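In `N[C:5]1=[C:8](O)C[CH:7]=[N:6]O1>>N[C@:5]12O[N:6]1[C@H:7]1C[C@:8]12O` the bonds to be made are C8-C7 and C5-N6, and the double bonds to become single bonds are C5-C8 and C7-N6. A carbon-carbon bond forms, a carbon-nitrogen bond forms, a carbon-carbon double bond becomes a single bond and a carbon-nitrogen double bond becomes a single bond: this pattern the step shares with the other members of its class, steps that start from one molecule, all from a public data set, all recomputed alike. The sorting looks at the changing bonds and at which of them share an atom, at nothing beyond in the molecule; the members hold up to 9 non-hydrogen atoms. The reactant is one six-membered ring: C5, C8, a methylene carbon, C7, N6 and an oxygen atom that links N6 back to C5. Its two double bonds lie apart, with the methylene carbon between them on one side and the ring oxygen on the other. C5 carries an amino group besides the ring oxygen, C8 carries a hydroxyl group, C7 carries one hydrogen, and N6 carries no hydrogen. In the product, the new C8-C7 bond closes a three-membered ring with the methylene carbon, and the new C5-N6 bond closes a three-membered ring with the oxygen. A four-membered ring of C5, N6, C7 and C8 is new as well, and it shares one edge with each three-membered ring. Each of C5, C7 and C8 now bears four single bonds and is drawn as a stereocentre, and N6 bears three single bonds, to the oxygen, C5 and C7. The geometries come from B3LYP-D3(BJ)/def2-SVP; the barriers, electronic energies in the gas phase, count from the minimum at the reactant end of the path. At M06-2X/def2-TZVP this step's barrier is 69.8 kcal/mol, at ωB97M-V/def2-TZVP 68.2 kcal/mol: a move by -1.6 kcal/mol. The class's own record, 91 steps computed alike: a median move of -1.3 kcal/mol, eight of ten from -2.8 kcal/mol to +0.5 kcal/mol: this step lies inside that span. The class's median move, -1.3 kcal/mol, is smaller than the allowance, so it is the allowance that counts; for a next step of this class computed alike, add the class's median to its barrier at M06-2X/def2-TZVP and allow 1.8 kcal/mol either way for the barrier at ωB97M-V/def2-TZVP: eight of ten or more of the counted steps lay inside. If nothing is added, this step's barrier at M06-2X/def2-TZVP is 1.6 kcal/mol off the one at ωB97M-V/def2-TZVP; once the median is added the distance is 0.3 kcal/mol (the sum: 68.5 kcal/mol): within the allowance. This step is one of the 91 steps counted.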